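Exam question: for the step `COC(=O)[c:5]1[n:9][cH:8][cH:7][n:3][n:2]1.CC[C:1](C)=[CH2:4]>>CC[C@@:1]1(C)[C@@:5]2(C(=O)OC)[N:9]=[CH:8][C@H:7]([N:3]=[N:2]2)[CH2:4]1`, how far along its path does the saddle point lie, how does that position go with the reaction energy, and does this step go with its class?

Two bonds have to be made, C5-C1 and C7-C4, and no bond has to be broken; seven further bonds, all inside the two reactants, change their order. The first reactant, `COC(=O)c1nccnn1`, is an azine, a six-membered ring of three nitrogen atoms and three carbon atoms with a methyl ester group on one ring carbon. The second reactant, `C=C(C)CC`, is an alkene. As drawn, from left to right, this step is a Diels-Alder reaction of an azine with an alkene.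

The ring runs from C5 through N2, N3, C7 and C8 to N9 and back to C5. C5 carries the methyl ester group and stands between two ring nitrogens, N2 and N9. C7 carries one hydrogen, and its ring neighbours are N3 and C8; C8 carries one hydrogen too. In the alkene, C1 carries a methyl group and an ethyl group and bears no hydrogen, while C4 is a methylene end with two hydrogens. C5-C1 therefore joins the two carbons that bear no hydrogen, and C7-C4 joins two carbons that bear hydrogen.

The double bond C1-C4 drops to a single bond. In the ring, each of C5-N2, N3-C7, C5-N9 and C8-C7 drops to a single bond. N2-N3 rises to a double bond, and N9-C8 rises to a double bond. None of the bonds within the ester, methyl or ethyl groups changes.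

The product, `CC[C@:1]1(C)[CH2:4][C@@H:7]2[CH:8]=[N:9][C@@:5]1(C(=O)OC)[N:2]=[N:3]2`, keeps every atom of the two reactants. It is bicyclic: C5 and C7 are its bridgeheads, and three bridges of two atoms each link them. One bridge is N2 and N3, joined by a double bond; one is N9 and C8, also joined by a double bond; the third is C1 and C4, joined by a single bond. C5 now carries the ester group, N2, N9 and C1, and C1 carries the methyl group, the ethyl group, C4 and C5. Stereocentres are drawn at C1, C5 and C7.

How far a bond has come means the share that it has made of its change in Wiberg bond order between the path's two ends; energies are electronic, at B3LYP-D3(BJ)/def2-SVP, in the gas phase, counted from the complex of the two partners. 20.2 kcal/mol up to the saddle point, -6.1 kcal/mol from end to end of the path. The saddle point in numbers: C5-C1 2.41 Å (bond order 0.26) and C7-C4 1.99 Å (bond order 0.49). The 210 steps of its class, computed alike, have a median of 42% for how far the two forming bonds have come at the saddle point, and eight of ten lie between 39% and 44%; here it is 40% on the mean: this step lies at the lower edge of that span, within a point of its end. Cut in two at their median reaction energy, -7.0 kcal/mol, these steps part so: the more downhill half has its saddle points at a median of 41%, the other half at 43%: in this class the bonds have come less far at the saddle points of the more downhill steps; this step is of the less downhill half. Three classes, computed alike and ordered by their median reaction energies, each with that median and, behind it, the median of how far the bonds have come at its saddle points: a 1,3-dipolar cycloaddition of an azomethine ylide to an alkyne, 123 steps: -67.2 kcal/mol, 21%; a ring closure of an alpha-diazoimine to a 1,2,3-triazole, 54 steps: -22.4 kcal/mol, 20%; this step's class, 210 steps: -7.0 kcal/mol, 42%. On a next step of this step's class allow for 3 points to either side of the class's median: eight of ten or more of its steps lie within that; less far the more downhill that next step is. With the geometries unchanged, a better level, ωB97M-V/def2-TZVP, gives this step a reaction energy of -12.6 kcal/mol. At ωB97M-V/def2-TZVP the median reaction energy for this step's class would be about -13 kcal/mol in place of -7.0 kcal/mol.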